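`CC(=O)Oc1cccc[c:9]1[O:4]/[CH:5]=[N:2]/C`

The ring carbon C9 is bonded to O4, and the ring carbon next to it bears an acetyloxy group. O4 is also bonded to C5, which carries one hydrogen and a double bond to N2, and N2 bears a methyl group. The step as drawn is `CC(=O)Oc1cccc[c:9]1[O:4]/[CH:5]=[N:2]/C>>CC(=O)Oc1cccc[c:9]1[N:2](C)[CH:5]=[O:4]`. As drawn, from left to right, this step is a Chapman rearrangement. In this step C9-N2 forms and C9-O4 breaks; O4-C5 rises to a double bond and C5-N2 drops to a single bond.

The forecaster pictured a transition state in which C9 is bonded at once to O4 and N2. The forecaster reasoned that the ring would have to accept negative charge at C9, and that such a migration should be intrinsically slow. The forecaster judged that the acetyloxy group should give only limited help with that charge. The methyl group on N2 should make that nitrogen slightly more nucleophilic. The forecaster concluded that the barrier should be typical of an uncatalysed aryl migration in the gas phase. The reaction should run clearly downhill, since a carbon-oxygen double bond should replace a weaker carbon-nitrogen double bond. The forecaster argued that the amide should also enjoy stronger stabilisation than the starting material, and that the new aryl-nitrogen bond should compensate for the lost aryl-oxygen bond.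

The setting, unless another is named: electronic energy, ωB97M-V/def2-TZVP//B3LYP-D3(BJ)/def2-SVP, the gas phase, with a barrier measured from the reactant at its lowest located minimum. For the saddle point of this shift, the calculation finds a 44.1 kcal/mol barrier at ωB97M-V/def2-TZVP//B3LYP-D3(BJ)/def2-SVP in the gas phase, in electronic energy, above the reactant at its lowest located minimum. The blind forecast of 39.0 kcal/mol for the barrier in electronic energy above the reactant at its lowest located minimum at ωB97M-V/def2-TZVP//B3LYP-D3(BJ)/def2-SVP in the gas phase turned out 5.1 kcal/mol too low.

The count can also begin on the path itself, which yields a 44.1 kcal/mol barrier at ωB97M-V/def2-TZVP//B3LYP-D3(BJ)/def2-SVP in the gas phase, in electronic energy, above the minimum at the reactant end of the path.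

Turning to the level of theory, on the geometries optimised at B3LYP-D3(BJ)/def2-SVP, the saddle point's and those of the minima on both sides, the barrier in electronic energy above the reactant at its lowest located minimum in the gas phase comes to 43.4 kcal/mol at B3LYP-D3(BJ)/def2-SVP, 43.0 kcal/mol at B3LYP-D3(BJ)/def2-TZVP, 42.1 kcal/mol at PBE0-D3(BJ)/def2-SVP, 44.5 kcal/mol at ωB97X-D/def2-SVP and 44.1 kcal/mol at ωB97M-V/def2-TZVP. A first shift concerns the basis set: with B3LYP-D3(BJ)/def2-SVP as the reference, B3LYP-D3(BJ)/def2-TZVP//B3LYP-D3(BJ)/def2-SVP moves the barrier, counted from the reactant at its lowest located minimum, by no more than 0.4 kcal/mol, in electronic energy in the gas phase: the two values count as about the same. A second concerns the functional: with B3LYP-D3(BJ)/def2-SVP as the reference, PBE0-D3(BJ)/def2-SVP//B3LYP-D3(BJ)/def2-SVP gives a barrier, counted from the reactant at its lowest located minimum, that is 1.3 kcal/mol lower, in electronic energy in the gas phase.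

The step ends at the product `CC(=O)Oc1ccccc1N(C)C=O`. The path has a -19.0 kcal/mol reaction energy at ωB97M-V/def2-TZVP//B3LYP-D3(BJ)/def2-SVP in the gas phase, in electronic energy, between the minima at the two ends of the path. The geometry's own level gives a -20.7 kcal/mol reaction energy at B3LYP-D3(BJ)/def2-SVP in the gas phase, in electronic energy, between the minima at the two ends of the path. The two species show a -21.2 kcal/mol reaction energy at ωB97M-V/def2-TZVP//B3LYP-D3(BJ)/def2-SVP in the gas phase, in electronic energy, between the reactant and the product, each at its lowest located minimum. The blind forecast of -18.0 kcal/mol for the reaction energy in electronic energy between the reactant and the product, each at its lowest located minimum at ωB97M-V/def2-TZVP//B3LYP-D3(BJ)/def2-SVP in the gas phase turned out 3.2 kcal/mol too high.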